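Student: How high is the barrier for breaking this hydroxy aldehyde into ethanol and ketene, and what does the saddle point look like?

Let us begin with what a forecaster had in hand. It saw the drawn structures, the list of bonds that change, and the method, and it saw no number. The reactant is `C[C@@H](O)CC=O`, and with labels the whole step reads `C[C@@H:9](O)[CH2:2][CH:5]=O>>C[CH2:9]O.O=[C:5]=[CH2:2]`. The products are `C[CH2:9]O` and `[CH2:2]=[C:5]=O`. From the drawing, the aldehyde hydrogen H5 leaves C5 and ends on C2. The hydrogen H2 leaves C2 and ends on C9. The bond C9-C2 breaks, and the molecule comes apart into two pieces.

The forecaster reasoned that each hydrogen moves between two neighbouring carbons, and it thought that a hydrogen bridging two adjacent carbons should be costly. It argued that two such shifts on top of a carbon-carbon cleavage would give a very large barrier. The forecaster thought that the methyl and hydroxyl groups on C9 and the carbonyl oxygen would help somewhat, and it judged that this help would not alter the estimate in kind. For C5-H5 the forecaster pictured a bridged arrangement, and it expected the bond to be substantially stretched with the hydrogen still closer to C5 than to its destination. For C9-C2 the forecaster assumed the weakest link of the set, and it expected that bond to be well along toward rupture. The forecaster reasoned that the products would lie above the reactant in energy, and it concluded that the transition state should look like the products and come late.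

Now to the calculation, geometry before energy. The optimised saddle point has a single imaginary frequency of 612i cm-1. The carbon-carbon bond starts with C9-C2 measuring 1.53 Å at the reactant end of the path, and the saddle point shows C9-C2 measuring 2.66 Å at the transition state. On that distance, the forecast of 2.15 Å for C9-C2 is 0.51 Å shorter than the calculated value. The aldehyde hydrogen starts with C5-H5 measuring 1.12 Å at the reactant end of the path, and at the top of the path one finds C5-H5 measuring 1.20 Å at the transition state. The forecast of 1.40 Å for C5-H5 is 0.20 Å longer than the calculated value. The other three distances belong to the same picture: C2-H5 at the transition state, 1.70 Å, is longer than C9-H2, 1.17 Å, and C2-H2 at the transition state, 1.55 Å, is shorter than C2-H5, 1.70 Å.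

How far has each bond come? A convention is needed here: charges are IAO charges and bond orders are Wiberg bond orders in the IAO basis, at B3LYP-D3(BJ)/def2-SVP. For the cleaving carbon-carbon bond, C9-C2 stands at 88% of its change in bond order at the transition state. For the two bonds of H2, C9-H2 stands at 77% of its change in bond order, and C2-H2 stands at 77% of its change in bond order. For the two bonds of H5, C5-H5 stands at 29% of its change in bond order, and C2-H5 stands at 22% of its change in bond order. As for the sequence, along the path C9-C2 changes before C5-H5, and along the path C2-H5 lags behind C9-H2. In the motion at the saddle point itself, of the stretching of the several forming and breaking bonds in the imaginary mode, C2-H5 makes up 55%. Over the whole set, the several forming and breaking bonds have made 59% of their change in bond order on average at the transition state. Concerning the position of the saddle point, the blind forecast that the transition state would be late does not hold: the saddle point is central.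

That leaves the energies, and their convention comes with them: the level is ωB97M-V/def2-TZVP//B3LYP-D3(BJ)/def2-SVP in the gas phase and the energies are given in electronic energy, unless something else is named; a barrier is counted from the minimum at the reactant end of the path. The two ends of the path are separated by a reaction energy in electronic energy between the minima at the two ends of the path at ωB97M-V/def2-TZVP//B3LYP-D3(BJ)/def2-SVP in the gas phase that comes to 21.8 kcal/mol. The geometry's own method yields an 87.7 kcal/mol barrier in electronic energy above the minimum at the reactant end of the path at B3LYP-D3(BJ)/def2-SVP in the gas phase. A second functional on the same geometries returns a 94.3 kcal/mol barrier in electronic energy above the minimum at the reactant end of the path at M06-2X/def2-TZVP//B3LYP-D3(BJ)/def2-SVP in the gas phase. The reference value for this step is a 93.2 kcal/mol barrier in electronic energy above the minimum at the reactant end of the path at ωB97M-V/def2-TZVP//B3LYP-D3(BJ)/def2-SVP in the gas phase. For the height of the climb, the blind forecast of 90.0 kcal/mol for the barrier in electronic energy above the minimum at the reactant end of the path at ωB97M-V/def2-TZVP//B3LYP-D3(BJ)/def2-SVP in the gas phase lies 3.2 kcal/mol under the calculated value.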